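Student: In `C[C:1]#[N+:2][N-:4]/[C:9](C)=[N:5]/c1ccncc1>>C[c:1]1[n:2][n:4][c:9](C)[n:5]1-c1ccncc1`, which bonds have to be made and which have to be broken?

Tutor: No bond has to be broken outright, and one has to be made: C1-N5 forms, joining the two ends of a chain. As drawn, from left to right, this step is a ring closure of an N-imidoyl nitrile imine to a 4H-1,2,4-triazole. Take the left side of the arrow. The reactant is a single open-chain molecule with a chain of five atoms: C1, N2, N4, C9, N5. It carries two formal charges, positive on N2 and negative on N4, and the molecule as a whole is neutral. The right side is also a single molecule, a triazole, in which those same five atoms make up a five-membered ring with no formal charges. The new bond joins a carbon to a nitrogen. The carbon end, C1, bears a methyl group. The nitrogen end, N5, bears a pyridine ring, attached through the ring carbon opposite the pyridine nitrogen. Three drawn bonds in the chain change their order. C1-N2 is a triple bond in the reactant, and in the ring, written with alternating bonds, it is a double bond. N4-C9 rises to a double bond. C9-N5 drops to a single bond.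

Each reaction energy is the difference between the reactant and the product, each at its lowest located minimum: what the product side has, less what the reactant side has; the level is B3LYP-D3(BJ)/def2-SVP in the gas phase, for geometries and harmonic frequencies too; the class is one in which one molecule becomes another. The electronic reaction energy of this step, -48.5 kcal/mol, becomes -46.3 kcal/mol with zero-point energy: the correction amounts to +2.2 kcal/mol. Every vibration keeps some energy even at absolute zero, its zero-point energy; the number of molecules stays the same, so no free motion is traded for vibration: the correction comes from vibrations that have grown stiffer or softer. For the 14,077 computed steps of whatever class in which one molecule becomes another, the largest with 26 non-hydrogen atoms, around a median of 0.0 kcal/mol, four in five of the corrections lie from -0.9 kcal/mol to +1.8 kcal/mol; so a step of no known class is estimated by its electronic reaction energy unchanged, with 1.8 kcal/mol as the margin. In this class by itself 33 steps are counted: a median correction of +2.3 kcal/mol, with four in five from +2.1 kcal/mol to +2.9 kcal/mol; this step lies inside that range. With the class known, add 2.3 kcal/mol to a further step's electronic reaction energy to get the one with zero-point energy, with a margin of 0.6 kcal/mol (how far that range reaches from its median); what the margin covers is the correction's spread, not the error of a reaction energy. This step by the coarser rule: -48.5 kcal/mol unchanged, against -46.3 kcal/mol from the calculation, a gap of 2.2 kcal/mol, outside that rule's margin of 1.8 kcal/mol. The class's rule, worked likewise: -48.5 kcal/mol plus 2.3 kcal/mol gives -46.2 kcal/mol, 0.1 kcal/mol from the computed -46.3 kcal/mol, inside the class's margin of 0.6 kcal/mol; on this step the class's rule is the closer of the two. B3LYP-D3(BJ)/def2-SVP puts this step's electronic reaction energy too high: on the same geometries ωB97M-V/def2-TZVP gives -55.6 kcal/mol.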